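The forecaster saw two drawn reactants, `[H]/N=[CH:1]\C` and `C[C:5](C)=[NH:2]`, the single product `[H]/N=[C:1](\C)[NH:2][CH:5](C)C`, and the list of bonds that change. It saw no energy, no distance and no bond order from any calculation. The drawn structures say this much. C1 is a carbon doubly bonded to a nitrogen, and it bears a methyl group and the hydrogen H1. C5 bears two methyl groups and is doubly bonded to N2. Between reactants and product, N2-C1 forms, C5-H1 forms and C1-H1 breaks, while C5-N2 drops to a single bond. The four atoms C1, N2, C5 and H1 make up a ring at the saddle point.

From this ring the forecaster reasoned toward a height. It reasoned that a hydrogen bridging two carbons tied through N2 would be poorly aligned, and that the orbitals at the two carbons could not point at both partners at once. The barrier was therefore expected to be raised by the four-membered arrangement. The forecaster thought that the lone pair on N2 should attack C1 readily, so that the new carbon-nitrogen bond could run ahead of the hydrogen shift and lend some help through charge. The forecaster judged that the reaction should release some energy. On position, the forecaster concluded that the hydrogen should sit near the middle between C1 and C5, that the breaking bond should be somewhat the shorter of the two, and that the transition state as a whole should be central.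

The geometry comes next. At the saddle point the calculation gives 1.69 Å for C5-H1 and 1.61 Å for N2-C1 and 1.21 Å for C1-H1 at the transition state. The words for bonding need a definition: the charges are IAO charges and the bond orders are of Wiberg's kind, in the IAO basis, at B3LYP-D3(BJ)/def2-SVP on the data set's geometries. In these terms the calculation gives an N2-C1 bond order of 0.78 at the transition state and a C5-N2 bond order of 1.14. For the two bonds to the hydrogen it gives a C1-H1 bond order of 0.66 and a C5-H1 bond order of 0.21. On how far each has come: N2-C1 has made 67% of its change in bond order, and C1-H1 has made 28% of its change in bond order. For the remaining bond, C5-H1 has made 23% of its change in bond order. Over the ring, on average the three forming and breaking bonds stand at 39% of their change in bond order. The calculation also gives a synchronicity of 0.65 at the transition state. The charges at the hydrogen and its two carbons are the next question. The calculation finds a charge of 0.10 e on H1 at the transition state, a charge of 0.18 e on C1 and a charge of 0.21 e on C5. On the nitrogen it finds a charge of -0.44 e on N2.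

Now the energies, with their convention: unless something else is named, an energy here is an electronic energy at B3LYP-D3/TZVP in the gas phase, and a barrier is counted from the separate reactants, each as the data set optimised it on its own. Bond orders and charges are ours, at B3LYP-D3(BJ)/def2-SVP on the geometries of the RGD1 data set; the energies are that set's own, at B3LYP-D3/TZVP; the set assigned the saddle point to this reaction with a trained classifier, and it reports no path followed from it at a DFT level. For the forward step the calculation gives a barrier in electronic energy at B3LYP-D3/TZVP in the gas phase (above the separate reactants, each as the data set optimised it on its own) that comes to 66.4 kcal/mol. Between the two sides it gives a reaction energy in electronic energy at B3LYP-D3/TZVP in the gas phase (between the molecules of the two sides, each as the data set optimised it on its own) that comes to -22.9 kcal/mol. For the back reaction it gives a reverse barrier of 89.3 kcal/mol in electronic energy at B3LYP-D3/TZVP in the gas phase (above the product as the data set optimised it on its own).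

The verdicts come item by item. On the height: the blind forecast of 38.0 kcal/mol for the barrier in electronic energy at B3LYP-D3/TZVP in the gas phase (above the separate reactants, each as the data set optimised it on its own) was 28.4 kcal/mol too low. On the forming bond to the hydrogen: the blind forecast of 1.42 Å for C5-H1 at the transition state was 0.27 Å too short. On the breaking bond: the forecast of 1.36 Å for C1-H1 was 0.15 Å too long, which counts as a hit. On the position of the saddle point: the blind forecast that the transition state would be central does not hold: this is an early transition state.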